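`O=[C:2]=[CH:6]Cl.O=[N+]([O-])c1cccc([CH:1]=[O:8])c1>>O=[N+]([O-])c1cccc([C@@H:1]2[C@@H:6](Cl)[C:2](=O)[O:8]2)c1`

`O=[C:2]=[CH:6]F.O=[N+]([O-])c1cccc([CH:1]=[O:8])c1>>O=[N+]([O-])c1cccc([C@@H:1]2[C@@H:6](F)[C:2](=O)[O:8]2)c1`

The two reactions shown share their class: either one, taken from left to right as drawn, is a [2+2] cycloaddition of a ketene with a carbonyl compound to a beta-lactone.

In the chloro member and the fluoro member alike, the left-hand side holds the same aldehyde: a benzene ring with a nitro group meta to the formyl group, whose carbon is C1 and whose oxygen is O8. Beside it stands a ketene, with C2 as its central carbon, doubly bonded to its own oxygen and to C6. The right-hand side of each reaction is one molecule, a beta-lactone with a four-membered ring. That ring runs through C1, C6, C2 and O8, with the nitrophenyl group on C1 and a carbonyl oxygen on C2. Two bonds form in both reactions: C6-C1 forms between the ketene's end carbon and the aldehyde carbon, and C2-O8 forms between the ketene's central carbon and the aldehyde oxygen. Two double bonds of the left-hand side are gone: C6-C2 drops to a single bond, and C1-O8 drops to a single bond. The one group that is changed is the halogen on C6: chlorine in the chloro member, fluorine in the fluoro member. On the left-hand side it sits on the ketene's end carbon, itself an atom whose bonds change. On the right-hand side it sits on that same atom, now the ring carbon bonded to C1 and C2.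

A difference of 1.0 kcal/mol or less is too close to call; above that, the lower reaction energy is the more negative or less positive one; the structures of reactants and products were optimised once, at B3LYP-D3(BJ)/def2-SVP, and both levels use them; right-hand side less left-hand side, taken between the separate, relaxed molecules of the two sides: that is either member's reaction energy; neither the kind of energy nor the medium changes: each number is an electronic reaction energy in the gas phase.

The chloro member has a reaction energy of -33.1 kcal/mol at B3LYP-D3(BJ)/def2-SVP, the fluoro member one of -39.7 kcal/mol: a difference of 6.6 kcal/mol, and the fluoro member lies lower.

Taken at ωB97M-V/def2-TZVP, the reaction energy is -34.6 kcal/mol in the chloro member's case and -41.6 kcal/mol in the fluoro member's, so that the fluoro member lies 7.0 kcal/mol lower.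

The difference, the fluoro member's reaction energy less the chloro member's, is itself a reaction energy: that of a formal exchange, the fluoro member's reaction run forwards and the chloro member's run backwards.

The chloro member's reaction energy shifts by -1.5 kcal/mol between B3LYP-D3(BJ)/def2-SVP and ωB97M-V/def2-TZVP; the fluoro member's shifts by -1.9 kcal/mol; the difference between the two changes by 0.4 kcal/mol, from -6.6 kcal/mol to -7.0 kcal/mol.

In this class, where 461 pairs of 357 reactions are counted, the median sizes are 0.8 kcal/mol for the shift of a reaction energy and 0.4 kcal/mol for the change of a difference; in eight pairs out of ten the change stays at 0.9 kcal/mol or less; of 393 pairs with a lower member at B3LYP-D3(BJ)/def2-SVP, that member is still the lower at ωB97M-V/def2-TZVP in 382, the other one in none, and the call is too close in 11; this pair was itself counted.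

For a pair of the class that was not counted, the difference at ωB97M-V/def2-TZVP can be put equal to the one at B3LYP-D3(BJ)/def2-SVP, a rule that is off by 0.9 kcal/mol or less eight times out of ten; in 382 of the 393 ranked pairs the lower member stays the same; one reaction energy alone shifts by 0.8 kcal/mol in the median, at least double the 0.4 kcal/mol of a difference; what is measured is the change of level, not the error of either level.

This pair's own difference changes by 0.4 kcal/mol between the two settings, within the rule's 0.9 kcal/mol; the ranking is the same both times: the fluoro member lies lower at B3LYP-D3(BJ)/def2-SVP and at ωB97M-V/def2-TZVP.

How often such an estimate holds was counted on some computed cases of the class; for further cases it may hold less often.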